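`CC[c:6]1o[cH:1][cH:3][cH:9]1.N#C/[CH:4]=[CH:7]\C#N`

What does replacing the ethyl group on C6 of a furan by a bromine atom do to its endo cycloaddition with an alkene that carries two cyano groups?

As drawn, `CC[c:6]1[cH:9][cH:3][cH:1]o1` and `Br[c:6]1[cH:9][cH:3][cH:1]o1` differ only in the group on C6, a ring carbon bonded to the oxygen, and each meets `N#C/[CH:4]=[CH:7]\C#N`, whose C4 and C7 each bear one cyano group. The varied group therefore stands directly on an atom that gains a bond. C6-C4 forms at this end of the diene, and C1-C7 forms at the other end. C6, C9, C3, C1, C7 and C4 make up the ring of six reacting atoms, on the endo path in both members.

From the structures one would expect the furan to donate electrons to the alkene with its two cyano groups. The forecaster reasoned that any group enriching the ring in electrons should lower the barrier. It reasoned that the ethyl group would be a mild donor. The forecaster argued that the inductive pull of bromine would outweigh the donation from its lone pairs. The bromo diene should then be somewhat deactivated. The forecaster expected the ethyl member to have the lower barrier. It also guessed a figure for the gap between the two members.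

Unless something else is named, an energy here is an electronic energy at ωB97M-V/def2-TZVP on geometries from B3LYP-D3(BJ)/def2-SVP in the gas phase, and a barrier is counted from the separated molecules. The blind forecast that the ethyl member would have the lower barrier holds: the barrier in electronic energy above the separated molecules at ωB97M-V/def2-TZVP//B3LYP-D3(BJ)/def2-SVP in the gas phase for the ethyl member, 12.3 kcal/mol, is lower than that for the bromo member, 14.8 kcal/mol. On the size of the gap, the blind forecast of 1.5 kcal/mol for the gap by which the ethyl member would lie below the other, both barriers taken in electronic energy above the separated molecules at ωB97M-V/def2-TZVP//B3LYP-D3(BJ)/def2-SVP in the gas phase, came out 1.0 kcal/mol too small, which counts as a hit. Stated as one difference, the barrier in electronic energy above the separated molecules at ωB97M-V/def2-TZVP//B3LYP-D3(BJ)/def2-SVP in the gas phase of the bromo member lies 2.5 kcal/mol above that of the ethyl member.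

The transition states come next. The charges are IAO charges and the bond orders are of Wiberg's kind, in the IAO basis, at B3LYP-D3(BJ)/def2-SVP. The group stands on C6. The bond to ask about now is C6-C4, with C1-C7 beside it. In the optimised structures, C6-C4 at the transition state of the ethyl member, 2.11 Å, is longer than C1-C7, 2.07 Å, while C6-C4 at the transition state of the bromo member, 2.13 Å, is longer than C1-C7, 2.07 Å.

How evenly do the two new bonds change in each member? At the transition state of the ethyl member, C1-C7 and C6-C4 are about equally far along, and at the transition state of the bromo member, C1-C7 and C6-C4 are about equally far along. Along the path, the transition state is central in both members. Set side by side, the two members are about the same in the C6-C4 distance, the C1-C7 distance, the charge on C1, the charge on C4 and the charge on C7, all at the transition state.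

Next comes C6, the atom that carries the group. Here the charge on C6 at the transition state of the ethyl member, 0.23 e, is more positive than that at the transition state of the bromo member, 0.12 e.

Now the end of the step. For the products, the reaction energy in electronic energy between the separate, relaxed molecules of the two sides at ωB97M-V/def2-TZVP//B3LYP-D3(BJ)/def2-SVP in the gas phase for the ethyl member, -17.0 kcal/mol, and that for the bromo member, -16.4 kcal/mol, are about the same.

Last, for the level that supplied the geometries, the barrier in electronic energy above the separated molecules at B3LYP-D3(BJ)/def2-SVP in the gas phase for the ethyl member, 10.8 kcal/mol, is lower than that for the bromo member, 12.9 kcal/mol.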